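`O=C(Cn1cc[cH:8][c:5]([NH:3][C:2](=[O:1])[c:6]2cccc[cH:7]2)c1=O)N1CCCCC1`

A pyridone ring, a phenyl ring and a piperidine ring make up this molecule, and your question, how much it takes to turn the amide, begins with how they are joined. The pyridone nitrogen carries a methylene, which leads to a carbonyl bonded to the piperidine nitrogen. The ring carbon C5, next to the pyridone carbonyl, holds N3, and N3 holds H3 and C2, which carries O1 and, through C6, the phenyl ring. Here it is: `O=C(Cn1cc[cH:8][c:5]([NH:3][C:2](=[O:1])[c:6]2cccc[cH:7]2)c1=O)N1CCCCC1`. The moving part is C2-N3, the bond between the amide carbonyl carbon and its nitrogen. The step is a rotation around the carbon-nitrogen bond of an N-aryl amide. O1 sits on C2, and C5 and H3 sit on N3, and those labels let you follow the turn. Both geometries and energies were taken from OrbMol v2, a neural network potential. Before its numbers, here is the forecast made from the drawing alone.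

The forecaster, with only the drawing and the motion in hand, reasoned that C2-N3 was a secondary amide bond with partial double-bond character, and that turning it had to break the donation of the nitrogen lone pair into the carbonyl. The start looked like the usual trans amide, nearly planar, with H3 able to touch the adjacent ring carbonyl oxygen and the hydrogen on C8 making a weak contact with O1. At the end, with H3 beside O1 and the pyridone pushed toward the phenyl, the forecaster judged that both rings had to twist out of plane, giving up conjugation and the contact from C8, though the hydrogen bond from H3 to the ring carbonyl could partly survive; the end was placed above the start, a little further than in a plain aromatic anilide. The barrier seemed likely to sit below that of a simple alkyl amide, as the electron-poor ring shared the lone pair and the phenyl competed for the carbonyl. Against this, the start was extra stabilised and lost its contacts at the saddle, which pushed the estimate back up. At the saddle the lone pair had to lie orthogonal to the carbonyl, leaving C2-N3 stretched to about a single-bond length.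

Now to what the calculation found. The potential approximates ωB97M-V/def2-TZVPD. Start with where the atoms go. In the first minimum C5 stands on the side of O1, and in the second minimum H3 does. At the saddle point C5 and H3 straddle the carbonyl plane and lean toward O1. In the first minimum the torsion O1-C2-N3-H3 is about 175°, at the saddle point 67°, in the second minimum about 15°. The dihedral angle O1-C2-N3-C5 goes from about 0° through -62° at the saddle to about -160°. The sum of the three bond angles at N3 is 360° in the first minimum, about 340° at the saddle and 360° in the second minimum. The tilt about N3-C5, counted from flat, is about 5° in the first minimum, about 40° at the saddle and about 15° in the second minimum. The group joined through C2-C6 turns as well. The tilt about C2-C6, counted from flat, moves from about 20° through about 5° at the saddle point to about 50°. C2-N3 comes to 1.44 Å at the saddle, against 1.36 Å in the first minimum and 1.38 Å in the second minimum. For the axis at the saddle point the guess, 1.44 Å, equals what was computed. The measure is gas-phase electronic energy, from the starting minimum, except where stated. The turn climbs over a barrier of 15.1 kcal/mol in electronic energy. The path started from a single initial conformer. On the barrier in electronic energy the forecaster said 16.0 kcal/mol, which is 0.9 kcal/mol too high. Thermal corrections give 15.0 kcal/mol as the free energy of activation at 298 K (low modes treated after Grimme). The profile also holds a return barrier of 8.7 kcal/mol in electronic energy. The step ends 6.4 kcal/mol above its start in electronic energy. The free energy of the step at 298 K comes to 6.1 kcal/mol. On end minus start in electronic energy the forecaster said 5.0 kcal/mol, which is 1.4 kcal/mol too low. Only one of the two ways over the top was calculated.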